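What happens when these two molecules meet, `c1ccc([CH:8]=[N+:1]=[N-:9])cc1.c1coc([C:5]#[CH:2])n1>>c1ccc([C@H:8]2[N:1]=[N:9][C:5](c3ncco3)=[CH:2]2)cc1`, and how high is the barrier on the way?

The forecaster reasoned that the phenyl ring would feed electron density into the diazo carbon C8 and make it the nucleophilic end of the dipole. To the forecaster, the terminal alkyne carbon C2 was the more electrophilic end of the other molecule. It reasoned that the oxazole ring would pull density toward C5 and polarize the triple bond.

Let us pause there and read the drawing together, so that you can follow those thoughts atom by atom. As drawn, from left to right, this step is a 1,3-dipolar cycloaddition of a diazo compound to an alkyne. Partner A is `[N-:9]=[N+:1]=[CH:8]c1ccccc1`, which bears N1, C8 and N9, and partner B is `[CH:2]#[C:5]c1ncco1`, which bears C2 and C5. The atoms C8, N1 and N9 form a chain in partner A, and C8 carries the phenyl ring and one hydrogen. In partner B, C2 is the terminal alkyne carbon with its hydrogen, and C5 is bonded to the oxazole ring at the carbon between the ring oxygen and the ring nitrogen. Two bonds form, C8-C2 and N9-C5, so a five-membered ring closes. As drawn, C8-N1 drops to a single bond, and C2-C5 drops from a triple to a double bond. The product has the phenyl ring on C8, now a saturated ring carbon, and the oxazole ring on C5.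

Back to the forecast, then. The forecaster inferred that C8-C2 should be clearly the shorter of the two forming bonds at the transition state. The forecaster expected a strongly exergonic step. It reasoned that the transition state should lie early with both forming bonds still long. For the barrier, the forecaster thought that the phenyl group would stabilize the diazo dipole. It judged that the oxazolyl group would activate the alkyne only modestly. The entropic cost of bringing two molecules together was thought to add to the electronic barrier.

Now we can go to the calculation, one question at a time, and the geometry comes first. How many stages are there to look at? The path has a single stage, and its transition state has a single imaginary frequency of 445i cm-1. C8-C2 makes up 66% of the stretching of the two forming bonds in the imaginary mode, and N9-C5 makes up 34% of the stretching of the two forming bonds in the imaginary mode.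

Take the bond between the diazo carbon and the alkyne terminus. The optimised structure has a C8-C2 distance of 2.16 Å at the transition state. The forecast of 2.20 Å for C8-C2 was 0.04 Å too long, which counts as a hit.

Next comes the bond between the terminal nitrogen and the inner alkyne carbon. Here the saddle point shows an N9-C5 distance of 2.42 Å. The forecast of 2.50 Å for N9-C5 was 0.08 Å too long, which counts as a hit.

For scale, the bonds of the finished ring come to a C8-C2 distance of 1.49 Å at the product end of the path and an N9-C5 distance of 1.44 Å.

Distances tell only part of the story, so let us look at the bonding itself. The bond orders are of Wiberg's kind, in the IAO basis and the charges are IAO charges, at B3LYP-D3(BJ)/def2-SVP. The two new contacts show a bond order of 0.34 for C8-C2 at the transition state and a bond order of 0.21 for N9-C5. Among the bonds already present, the same structure has a bond order of 1.25 for C8-N1, a bond order of 2.49 for C2-C5 and a bond order of 2.32 for N9-N1. C8-C2 stands at 33% of its change in bond order, and N9-C5 stands at 19% of its change in bond order. Along the path C8-C2 changes before N9-C5. The two forming bonds have made 26% of their change in bond order on average at the transition state, with a synchronicity of 0.74 at the transition state. The blind forecast that the transition state would be early holds: the transition state is early.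

Before any energies, we need one convention: here the level is ωB97M-V/def2-TZVP//B3LYP-D3(BJ)/def2-SVP in the gas phase, energies are told in free energy (harmonic, 1 M) and a barrier is measured from the separated molecules, save where something else is named. The frontier orbitals of the two partners are the place to begin. The gap from the HOMO of partner A to the LUMO of partner B at B3LYP-D3(BJ)/def2-SVP, 4.3 eV, is smaller than the gap from the HOMO of partner B to the LUMO of partner A at B3LYP-D3(BJ)/def2-SVP, 5.1 eV. Charge has moved as well: partner A has given up 0.15 e of charge at the transition state, and partner B has taken up 0.15 e of charge at the transition state.

Now for the overall energy of the step. The calculation assigns it a -40.7 kcal/mol reaction energy in free energy (harmonic, 1 M) between the separate, relaxed molecules of the two sides at ωB97M-V/def2-TZVP//B3LYP-D3(BJ)/def2-SVP in the gas phase.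

That leaves the climb you asked about. The calculation arrives at a barrier that comes to 24.3 kcal/mol in free energy (harmonic, 1 M) above the separated molecules at ωB97M-V/def2-TZVP//B3LYP-D3(BJ)/def2-SVP in the gas phase. The blind forecast of 24.5 kcal/mol for the barrier in free energy (harmonic, 1 M) above the separated molecules at ωB97M-V/def2-TZVP//B3LYP-D3(BJ)/def2-SVP in the gas phase was 0.2 kcal/mol too high, which counts as a hit.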